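The question is how high the barrier of each hydrogen shift open to `CCC[C:7](=[CH2:4])/[CH:3]=[CH:8]\[CH:6]=[CH:2]/[CH3:9]` comes out, and what distinguishes the two transition states.

Start with the groups around the reacting atoms. The migrating hydrogen H9 sits on C9, the carbon of the terminal methyl group. C9 is joined to C2, and the chain runs on through C6, C8 and C3 to C7. C7 carries a propyl group and the terminal methylene carbon C4. As drawn, the double bonds are C2-C6, C8-C3 and C7-C4, and the single bonds C6-C8 and C3-C7 link them in a row.

Two carbons of this chain can take up H9, and that is the fork. The first path is drawn as `C=C(CCC)/[CH:3]=[CH:8]\[CH:6]=[CH:2]/[CH3:9]>>C=C(CCC)[CH2:3]/[CH:8]=[CH:6]\[CH:2]=[CH2:9]`. Here H9-C9 breaks and H9-C3 forms. C9-C2 and C6-C8 rise to double bonds, while C2-C6 and C8-C3 drop to single bonds. C3 becomes a methylene carbon between C7 and C8, and C9 becomes a terminal methylene carbon.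

The second path is drawn as `CCC[C:7](=[CH2:4])/[CH:3]=[CH:8]\[CH:6]=[CH:2]/[CH3:9]>>CCC/[C:7]([CH3:4])=[CH:3]/[CH:8]=[CH:6]\[CH:2]=[CH2:9]`. Here H9-C9 breaks as well, but H9-C4 forms. The same four changes occur along C9, C2, C6, C8 and C3, with one more pair on top. C3-C7 rises to a double bond and C7-C4 drops to a single bond. C4 becomes a methyl group on C7, next to the propyl group.

The forecaster reasoned that the shift to C3 would pass through a compact cycle with pinched angles around H9. The forecaster pictured the shift to C4 as a twisted array with a nearly linear carbon-hydrogen-carbon axis. It reasoned that this axis would relieve the angular burden of the compact case. It argued that the longer conjugated array should stabilise this transition state, and that the conjugated product should pull the barrier down further. The forecaster expected that the shift to C4 would have the lower barrier, and that the gap would be clear.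

Unless something else is named, barriers are counted from the reactant at its lowest located minimum and given in electronic energy, in the gas phase, at ωB97M-V/def2-TZVP//B3LYP-D3(BJ)/def2-SVP. As to the two paths: the blind forecast that the one-seven hydrogen shift to EZ-alkenes path would have the lower barrier holds: the barrier in electronic energy above the reactant at its lowest located minimum at ωB97M-V/def2-TZVP//B3LYP-D3(BJ)/def2-SVP in the gas phase on the one-seven hydrogen shift to EZ-alkenes path, 25.4 kcal/mol, is lower than that on the one-five hydrogen shift to Z-alkene path, 39.3 kcal/mol. The blind forecast of 9.0 kcal/mol for the gap by which the one-seven hydrogen shift to EZ-alkenes path would lie below the other, both barriers taken in electronic energy above the reactant at its lowest located minimum at ωB97M-V/def2-TZVP//B3LYP-D3(BJ)/def2-SVP in the gas phase, came out 4.9 kcal/mol too small.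

The next task is to look inside each transition state. The bond orders are of Wiberg's kind, in the IAO basis, at B3LYP-D3(BJ)/def2-SVP. For the shift to C3, the optimised structure has H9-C3 at 1.46 Å and H9-C9 at 1.43 Å at the transition state of the one-five hydrogen shift to Z-alkene path. In bond order, H9-C3 has made 47% of its change in bond order, and H9-C9 has made 52% of its change in bond order. H9-C9 and H9-C3 are about equally far along at the transition state of the one-five hydrogen shift to Z-alkene path.

For the shift to C4, the calculation locates a saddle point with H9-C4 at 1.37 Å and H9-C9 at 1.37 Å at the transition state of the one-seven hydrogen shift to EZ-alkenes path. Here H9-C4 has made 48% of its change in bond order, and H9-C9 has made 52% of its change in bond order. H9-C9 and H9-C4 are about equally far along at the transition state of the one-seven hydrogen shift to EZ-alkenes path. Placed along the path, the transition state is central in both paths.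

The products can now be set beside each other: the reaction energy in electronic energy between the reactant and the product, each at its lowest located minimum at ωB97M-V/def2-TZVP//B3LYP-D3(BJ)/def2-SVP in the gas phase on the one-five hydrogen shift to Z-alkene path, 1.1 kcal/mol, is higher than that on the one-seven hydrogen shift to EZ-alkenes path, -3.8 kcal/mol.

The verdict on the fork comes from the two barriers: the one-seven hydrogen shift to EZ-alkenes path is favoured over the one-five hydrogen shift to Z-alkene path, of the paths computed, and the barrier in electronic energy above the reactant at its lowest located minimum at ωB97M-V/def2-TZVP//B3LYP-D3(BJ)/def2-SVP in the gas phase of the one-seven hydrogen shift to EZ-alkenes path lies 13.9 kcal/mol below that of the one-five hydrogen shift to Z-alkene path. A further pair of barriers stands beside these: the barrier in electronic energy above the reactant at its lowest located minimum at B3LYP-D3(BJ)/def2-SVP in the gas phase on the one-seven hydrogen shift to EZ-alkenes path, 19.6 kcal/mol, is lower than that on the one-five hydrogen shift to Z-alkene path, 37.8 kcal/mol.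

What remains is the comparison of the two saddle points through the one bond they share. Its progress comes first: the share of its change in bond order that H9-C9 has made at the transition state of the one-five hydrogen shift to Z-alkene path, 52%, and that at the transition state of the one-seven hydrogen shift to EZ-alkenes path, 52%, are about the same. Its length comes next: H9-C9 at the transition state of the one-seven hydrogen shift to EZ-alkenes path, 1.37 Å, is shorter than that bond at the transition state of the one-five hydrogen shift to Z-alkene path, 1.43 Å.

How does the H9-C9 distance at the transition state go with the barrier in this pair?

In this pair the lower barrier in electronic energy above the reactant at its lowest located minimum at ωB97M-V/def2-TZVP//B3LYP-D3(BJ)/def2-SVP in the gas phase goes with the shorter H9-C9 distance at the transition state.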